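Start with the drawings. One partner is the same in both reactions: the aldehyde `[O:8]=[CH:3]c1ccc(F)cc1`, with its carbonyl carbon C3, its oxygen O8 and a para-fluorophenyl ring on C3. The other partner is a ketene, `O=[C:5]=[CH:6]Br` in the bromo member and `O=[C:5]=[CH:6]Cl` in the chloro member. Its central carbon C5 carries the ketene oxygen, and its end carbon C6 carries one hydrogen and the halogen. The new bonds C6-C3 and C5-O8 form in this step. The drawn product, `O=[C:5]1[O:8][C@H:3](c2ccc(F)cc2)[C@@H:6]1Br` for bromine and `O=[C:5]1[O:8][C@H:3](c2ccc(F)cc2)[C@@H:6]1Cl` for chlorine, is a four-membered lactone. The one change is the halogen itself, and it stands directly on C6, an atom that gains a bond.

The forecaster reasoned that the oxygen attack at C5 would lead and that negative character would gather on C6. It reasoned that chlorine should pull harder on electrons and should make C5 more electrophilic. That would help the oxygen attack and would slightly favour the chloro member. The forecaster argued that the more polarizable bromine would take up the charge on C6 better. It concluded that this edge should outweigh the pull of chlorine and that the bromo member should have the lower barrier. It guessed a figure for the gap as well.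

Barriers are counted from the separated molecules; unless something else is named they are given in electronic energy, in the gas phase, at ωB97M-V/def2-TZVP//B3LYP-D3(BJ)/def2-SVP. The blind forecast that the bromo member would have the lower barrier does not hold: the barrier in electronic energy above the separated molecules at ωB97M-V/def2-TZVP//B3LYP-D3(BJ)/def2-SVP in the gas phase for the bromo member, 20.1 kcal/mol, is higher than that for the chloro member, 18.5 kcal/mol. On the size of the gap, the blind forecast of 1.2 kcal/mol for the gap by which the bromo member would lie below the other, both barriers taken in electronic energy above the separated molecules at ωB97M-V/def2-TZVP//B3LYP-D3(BJ)/def2-SVP in the gas phase, came out 2.8 kcal/mol too large. In the calculation, the barrier in electronic energy above the separated molecules at ωB97M-V/def2-TZVP//B3LYP-D3(BJ)/def2-SVP in the gas phase of the chloro member lies 1.6 kcal/mol below that of the bromo member.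

Now each transition state. Charges are IAO charges and bond orders are Wiberg bond orders in the IAO basis, at B3LYP-D3(BJ)/def2-SVP. The halogen stands on C6. The bond to ask about next is C6-C3, and then C5-O8. The two members are about the same in the C6-C3 distance, the C5-O8 distance, the charge on C5, the charge on C3 and the charge on O8, all at the transition state. As for the place on the path, the transition state is early in both members. Within each member the two new bonds can be set against each other: at the transition state of the bromo member, C5-O8 is further along than C6-C3, and at the transition state of the chloro member, C5-O8 is further along than C6-C3. On the atom that carries the halogen, the charge on C6 at the transition state of the bromo member, -0.38 e, is more negative than that at the transition state of the chloro member, -0.32 e.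

At the product end of the step, the reaction energy in electronic energy between the separate, relaxed molecules of the two sides at ωB97M-V/def2-TZVP//B3LYP-D3(BJ)/def2-SVP in the gas phase for the chloro member, -33.6 kcal/mol, is lower than that for the bromo member, -32.2 kcal/mol. Last comes a second pair of barriers: the barrier in electronic energy above the separated molecules at B3LYP-D3(BJ)/def2-SVP in the gas phase for the bromo member, 13.9 kcal/mol, is higher than that for the chloro member, 12.3 kcal/mol.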